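The bonds made and broken in `Fc1cccc([C@H:3]2[CH2:7][C:5](C(F)(F)F)=[N:8]2)c1>>Fc1cccc(/[CH:3]=[N:8]/[C:5](C(F)(F)F)=[CH2:7])c1` all lie in a single four-membered ring. In the reactant that ring consists of three carbons and one nitrogen: C3, C7, C5 and N8, joined in that sequence, with a single bond between N8 and C3. C3 is the one stereocentre of the molecule; it carries a hydrogen and a phenyl ring whose fluorine stands meta to the point of attachment. C7 is a methylene group lying between C3 and C5. C5 carries the trifluoromethyl group and is drawn with a double bond to N8, and N8 bears no substituent beyond its two ring neighbours. The one bond that breaks is C7-C3, and the ring opens to a chain. No pair of atoms that stood apart in the reactant becomes bonded. C7-C5 rises to a double bond, and C7 is now a terminal methylene group attached to C5 alone. C5-N8 drops to a single bond. N8-C3 rises to a double bond, drawn in the (E) form, and C3, no longer a stereocentre, bears its hydrogen and the aryl group beside the nitrogen.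

Of this reaction's class 32 reactions are computed by us and summarised on a card (the numbers of one class's reactions, counted together); each is, as drawn, a four-electron ring opening of a 1-azetine; without exception they start from a 1-azetine with a methoxy, phenyl or trifluoromethyl group at position 2 and an aryl or hetaryl group at position 4; where a reaction has more than one path, the card counts the one that forms the new carbon-nitrogen double bond in the (E) form. The level is ωB97M-V/def2-TZVP//B3LYP-D3(BJ)/def2-SVP in the gas phase, the energies are electronic, and a barrier counts from the minimum at the reactant end of the path. With 31.5 kcal/mol as their median, eight of ten of the card's barriers fall between 30.4 kcal/mol and 34.4 kcal/mol. With each member left out in turn, the median of the others misses its barrier by 1.6 kcal/mol on the mean and comes within two kcal/mol for 69% of them. For this reaction the estimate, the median of the other members, is 31.7 kcal/mol. This reaction's calculated barrier is 30.4 kcal/mol. That lies at the lower edge of the span of the card's middle eight tenths, within 0.1 kcal/mol of that end. The estimate is 1.3 kcal/mol too high; this miss is about as large as the card's mean error, 1.6 kcal/mol. At the saddle point, eight of ten of the card's reactions show C7-C3 at 2.09 Å to 2.16 Å; estimate 2.10 Å, calculation 2.10 Å.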